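`C[C:6](=[O:1])[C:3](C(F)(F)F)=[C:5]=[O:9].CO[C:10]#[CH:8]>>CO[c:10]1[o:1][c:6](C)[c:3](C(F)(F)F)[c:5](=[O:9])[cH:8]1`

`C[C:6](=[O:1])[C:3](C(F)(F)F)=[C:5]=[O:9].C[C:10]#[CH:8]>>C[c:6]1[o:1][c:10](C)[cH:8][c:5](=[O:9])[c:3]1C(F)(F)F`

Taken from left to right as drawn, the one reaction is a [4+2] cycloaddition of an alpha-oxoketene with an alkyne to a 4H-pyran-4-one and so is the other.

Both the methoxy member and the methyl member have the same alpha-oxoketene on the left-hand side: C6 carries a methyl group and the oxygen O1, C3 carries the trifluoromethyl group, and C5 carries O9. Its partner on that side is a terminal alkyne, with C10 triple-bonded to C8. The right-hand side of each member is one molecule with a six-membered ring that holds one oxygen. That ring runs O1, C10, C8, C5, C3, C6 and back to O1. Two bonds are new on the right-hand side: O1-C10 and C5-C8. No link between two atoms is gone outright, but some drawn bonds change. O1-C6 drops to a single bond, and so does C3-C5. C10-C8 is a triple bond on the left-hand side and a double bond on the right-hand side. C6-C3 rises to a double bond.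

The one group that is changed stands on C10: the methoxy member has a methoxy group there, joined through its oxygen, and the methyl member has a methyl group. C10 is an atom whose bonds change, so on each side the group sits directly on such an atom: on the alkyne carbon on the left-hand side, and on the ring carbon bonded to O1 and C8 on the right-hand side.

Reactants and products keep the structures optimised at B3LYP-D3(BJ)/def2-SVP, at whichever level their energy is computed; one definition serves both members: right-hand side less left-hand side, taken between the separate, relaxed molecules of the two sides; the reaction energies compared are electronic ones, for the gas phase; reaction energies are ranked with their signs, the more negative being the lower, and not ranked at 1.0 kcal/mol or less apart.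

The methoxy member's reaction energy at M06-2X/def2-TZVP amounts to -67.8 kcal/mol, the methyl member's to -57.2 kcal/mol: a difference of 10.6 kcal/mol, and the methoxy member lies lower.

For the reaction energy at ωB97M-V/def2-TZVP the calculation returns -68.0 kcal/mol for the methoxy member and -57.1 kcal/mol for the methyl member; the difference comes to 10.9 kcal/mol, and the lower value belongs to the methoxy member.

The methyl member's reaction energy less the methoxy member's equals the energy of an exchange on paper, in which the methyl member's reaction runs forwards and the methoxy member's backwards.

As the level changes, the methoxy member's reaction energy shifts by -0.2 kcal/mol, the methyl member's by +0.1 kcal/mol; the difference reads +10.6 kcal/mol at M06-2X/def2-TZVP and +10.9 kcal/mol at ωB97M-V/def2-TZVP and so changes by 0.3 kcal/mol.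

For 333 pairs from 229 reactions of the class, this change of level shifts a reaction energy by 0.5 kcal/mol and the difference within a pair by 0.3 kcal/mol, median sizes; in eight pairs out of ten the difference changes by at most 0.6 kcal/mol; 214 pairs can be ranked at M06-2X/def2-TZVP, and at ωB97M-V/def2-TZVP the ranking is unchanged in 202, reversed in none and lost, as too close, in 12; that count includes this pair.

If a further pair from the class is to be judged, the difference at ωB97M-V/def2-TZVP can be put equal to the one at M06-2X/def2-TZVP, a rule that is off by 0.6 kcal/mol or less eight times out of ten; in 202 of the 214 ranked pairs the lower member stays the same; one reaction energy alone shifts by 0.5 kcal/mol in the median, more than the 0.3 kcal/mol of a difference but short of double; agreement between the two settings is counted; the accuracy of either level is a separate matter.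

For this pair the rule is off by 0.3 kcal/mol, a miss within the 0.6 kcal/mol that covers eight pairs in ten; the ranking is the same both times: the methoxy member lies lower at M06-2X/def2-TZVP and at ωB97M-V/def2-TZVP.

How often such an estimate holds was counted on some computed cases of the class; for further cases it may hold less often.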